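Which groups sit at the reacting atoms? The step as drawn is `CCC[C@@:7](C)([CH3:4])[N+:3](=[O:1])[O-:2]>>CCC[C:7](C)=[CH2:4].[N:3](=[O:1])[OH:2]`.

The step drawn here, read from left to right, is a five-centre loss of nitrous acid from a nitroalkane.

C7 of the nitroalkane `CCC[C:7](C)([CH3:4])[N+:3](=[O:1])[O-:2]` bears four groups: the nitro group through N3, the methyl group C4, a second methyl group and a propyl chain. C4 carries the hydrogen H4. N3 is drawn with a positive formal charge, and O2 is the nitro oxygen drawn with the negative one.

Which bonds change? H4 passes from C4 to O2: H4-C4 breaks and H4-O2 forms. C7-N3 breaks as well, and C4-C7 rises to a double bond.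

What comes apart? Two molecules result: the alkene `[CH2:4]=[C:7](C)CCC`, with a methylene end at C4, and nitrous acid `[O:1]=[N:3][OH:2]`, which holds the former H4 on O2.

No structure was relaxed in a solvent model: each such model acts on the gas-phase geometries as they are; as its zero a barrier has the reactant at its lowest located minimum; every barrier here is an electronic energy at B3LYP-D3(BJ)/def2-SVP.

This step has a barrier of 42.6 kcal/mol in a conductor-like polarizable continuum model of acetonitrile and one of 42.8 kcal/mol in the SMD (solvation model based on density) continuum model of acetonitrile: a change of +0.2 kcal/mol.

With 74 steps of this class counted, the shifts centre on a median of +0.4 kcal/mol, with eight of ten inside +0.1 kcal/mol to +0.7 kcal/mol; this step belongs to those counted and lies within that span.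

When a further step of the class is taken up, add 0.4 kcal/mol to its barrier in the conductor-like model of acetonitrile to estimate the one in the SMD model of acetonitrile; the margin that goes with the estimate is 0.3 kcal/mol (so far does the span reach from its median); no error of a continuum model is in that margin, only the spread of the shift; with 0.3 kcal/mol of margin on 0.4 kcal/mol, eight cases of ten share the sign of the shift, while its size runs from +0.1 kcal/mol to +0.7 kcal/mol.

Carried out on this step, the rule gives 42.6 kcal/mol plus 0.4 kcal/mol, that is 43.0 kcal/mol; the calculation in the SMD model of acetonitrile gives 42.8 kcal/mol, and that leaves 0.2 kcal/mol, inside the margin; with nothing added the gap would be the same, 0.2 kcal/mol.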